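`C[SiH:4](C)[CH2:7]/[CH:3]=[CH:9]/c1cccc(F)c1`

The bond to make is Si4-C9 and the bond to break is Si4-C7, in the reaction `C[SiH:4](C)[CH2:7]/[CH:3]=[CH:9]/c1cccc(F)c1>>C[SiH:4](C)[C@H:9](c1cccc(F)c1)[CH:3]=[CH2:7]`. As drawn, from left to right, this step is a 1,3-silyl shift of an allylsilane.

One molecule goes in and one comes out, with no partner drawn on either side, so the silicon stays in the molecule and changes the carbon it is bonded to. Start at the silicon end of the reactant. Si4 carries two methyl groups and one hydrogen, and its fourth bond goes to C7, a methylene carbon. C7 is bonded to C3, which carries one hydrogen and is one end of the carbon-carbon double bond C3-C9, drawn trans. C9, the other end of that double bond, carries one hydrogen and a phenyl ring with a fluorine at a meta position. The silicon therefore stands on the carbon next to the alkene, and the carbon it has to reach is the one that bears the ring.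

The chain C7, C3, C9 stays connected in that order, and the silicon passes from one end of it to the other. As drawn, C3-C9 drops to a single bond and C7-C3 rises to a double bond. The bonds to the two methyl groups, to the hydrogen on silicon and to the ring stay intact on both sides of the arrow.

What is new in the product is a terminal vinyl group, with C7 as its methylene end, and a new stereocentre at C9, which now bears hydrogen, the ring, that vinyl group and the silicon.

The geometries come from B3LYP-D3(BJ)/def2-SVP; the barriers, electronic energies in the gas phase, count from the reactant at its lowest located minimum. Between B3LYP/def2-SVP and B3LYP-D3(BJ)/def2-SVP this step's barrier moves by -2.5 kcal/mol: from 50.4 kcal/mol to 47.9 kcal/mol. The class's own record, 34 steps computed alike: a median move of -1.9 kcal/mol, eight of ten from -2.8 kcal/mol to -0.3 kcal/mol: this step lies inside that span. Add the class's median to a barrier at B3LYP/def2-SVP: in eight of ten or more of these steps the sum lay within 1.6 kcal/mol of the barrier at B3LYP-D3(BJ)/def2-SVP; on a next step of the class allow for as much. Tried on this step: 48.5 kcal/mol expected, 47.9 kcal/mol found at B3LYP-D3(BJ)/def2-SVP: off by 0.6 kcal/mol, inside the allowance.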